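Before any barrier is quoted, what exactly is being asked about? The reaction as drawn is `COc1cccc([C:4]2=[CH:8][CH:3]=[CH:9][CH2:5][S:7]2)c1>>COc1cccc([C:4](/[CH:8]=[CH:3]\[CH:9]=[CH2:5])=[S:7])c1`. Start with the left side, and with what stands where. The ring has six atoms: S7, C4, C8, C3, C9 and C5. S7 carries no substituent and has two ring neighbours, C4 and C5. C5 is a methylene carbon, the saturated member of the ring, and it holds two hydrogens. C4 bears the aryl group, a benzene ring with a methoxy group meta to C4. C8, C3 and C9 each hold one hydrogen. So the aryl group sits on a neighbour of sulfur, at the opposite side of S7 from the methylene carbon.

Now compare the two sides. S7-C5 breaks. S7-C4 rises to a double bond, and so do C5-C9 and C3-C8. C8-C4 drops to a single bond, and C9-C3 drops to a single bond as well. The step drawn here, read from left to right, is a six-electron ring opening of a 2H-thiopyran, in which the bond from sulfur to the saturated ring carbon breaks, to an open-chain thiocarbonyl compound with a cis middle double bond.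

Two things remain open. How high is the saddle point between these structures? And how far does that figure depend on the level of theory behind it? The saddle point and the minima on both sides were optimised at B3LYP-D3(BJ)/def2-SVP, and each further level here is a single point on those structures. One convention is needed from here on: unless the sentence names something else, read every energy as electronic energy at B3LYP-D3(BJ)/def2-SVP in the gas phase and every barrier as measured from the reactant at its lowest located minimum.

What does the geometry's own level say? The calculation arrives at a 26.5 kcal/mol barrier in electronic energy above the reactant at its lowest located minimum at B3LYP-D3(BJ)/def2-SVP in the gas phase. Between the two ends of the step lies a reaction energy that comes to 15.2 kcal/mol in electronic energy between the reactant and the product, each at its lowest located minimum at B3LYP-D3(BJ)/def2-SVP in the gas phase.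

A sceptic trusts no single level, so which one comes next? The level with the kindred name is the obvious test. A single point there yields a 26.6 kcal/mol barrier in electronic energy above the reactant at its lowest located minimum at B3LYP/def2-SVP//B3LYP-D3(BJ)/def2-SVP in the gas phase. Beside it stands a reaction energy that comes to 13.6 kcal/mol in electronic energy between the reactant and the product, each at its lowest located minimum at B3LYP/def2-SVP//B3LYP-D3(BJ)/def2-SVP in the gas phase. Set against B3LYP-D3(BJ)/def2-SVP, B3LYP/def2-SVP//B3LYP-D3(BJ)/def2-SVP moves the barrier, counted from the reactant at its lowest located minimum, by 0.1 kcal/mol: the two values count as about the same; both barriers are in electronic energy in the gas phase.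

What happens under another name altogether? The next single point brings a 31.0 kcal/mol barrier in electronic energy above the reactant at its lowest located minimum at PBE0-D3(BJ)/def2-SVP//B3LYP-D3(BJ)/def2-SVP in the gas phase. For the two ends it brings a reaction energy that comes to 20.4 kcal/mol in electronic energy between the reactant and the product, each at its lowest located minimum at PBE0-D3(BJ)/def2-SVP//B3LYP-D3(BJ)/def2-SVP in the gas phase. Set against B3LYP-D3(BJ)/def2-SVP, PBE0-D3(BJ)/def2-SVP//B3LYP-D3(BJ)/def2-SVP raises the barrier, counted from the reactant at its lowest located minimum, by 4.5 kcal/mol; both barriers are in electronic energy in the gas phase.

One level remains to be asked. Its single point comes to a 32.4 kcal/mol barrier in electronic energy above the reactant at its lowest located minimum at ωB97X-D/def2-SVP//B3LYP-D3(BJ)/def2-SVP in the gas phase. The two ends there are separated by a reaction energy that comes to 19.2 kcal/mol in electronic energy between the reactant and the product, each at its lowest located minimum at ωB97X-D/def2-SVP//B3LYP-D3(BJ)/def2-SVP in the gas phase. Set against B3LYP-D3(BJ)/def2-SVP, ωB97X-D/def2-SVP//B3LYP-D3(BJ)/def2-SVP raises the barrier, counted from the reactant at its lowest located minimum, by 5.9 kcal/mol; both barriers are in electronic energy in the gas phase.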